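Before any number is quoted, what do the drawn structures say? In `[CH:4]#[N+:2][O-:6]` the carbon C4 carries one hydrogen and is triply bonded to N2, which bears a formal positive charge; O6 on the other side of N2 bears the negative one. In `CO/[CH:9]=[CH:1]/C=O` the alkene carbon C9 carries a methoxy group and its neighbour C1 carries a formyl group. The product `CO[C@H:9]1[O:6][N:2]=[CH:4][C@@H:1]1C=O` is a ring of five atoms as drawn. C4-C1 forms and O6-C9 forms. C4-N2 drops to a double bond, and C1-C9 drops to a single bond. At the saddle point the reacting atoms form a ring of five atoms, with the formyl group s-trans to the reacting C1-C9 double bond.

How high is the climb to that saddle point? The question has no answer until a convention is fixed: the level is ωB97M-V/def2-TZVP//B3LYP-D3(BJ)/def2-SVP in the gas phase and the energies are given in electronic energy, unless something else is named; a barrier is counted from the separated molecules. Under that convention the computed result is a 13.8 kcal/mol barrier in electronic energy above the separated molecules at ωB97M-V/def2-TZVP//B3LYP-D3(BJ)/def2-SVP in the gas phase.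

From where else can one count? Two molecules that meet offer a second starting point. For the same saddle point the calculation finds a 17.4 kcal/mol barrier in electronic energy above the complex of the two partners at ωB97M-V/def2-TZVP//B3LYP-D3(BJ)/def2-SVP in the gas phase.

How far apart do the two zeros lie at the level of the geometry itself? There, counted from the complex of the two partners the barrier in electronic energy at B3LYP-D3(BJ)/def2-SVP in the gas phase is 4.8 kcal/mol higher than counted from the separated molecules. The depth of the complex is no sharp number here: in a double-zeta basis close partners borrow each other's basis functions, and that lowers both the complex and the transition state by a few kcal/mol against the separated molecules.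

What do other levels make of the same geometries? Set side by side, with the saddle point and the minima on both sides kept as optimised at B3LYP-D3(BJ)/def2-SVP, the barrier in electronic energy above the separated molecules in the gas phase comes to 10.0 kcal/mol at B3LYP-D3(BJ)/def2-SVP, 13.2 kcal/mol at B3LYP/6-31G(d), 13.1 kcal/mol at M06-2X/6-31G(d), 16.3 kcal/mol at M06-2X/def2-TZVP and 13.8 kcal/mol at ωB97M-V/def2-TZVP. What is each shift against the geometry's own level? For one of them, going from B3LYP-D3(BJ)/def2-SVP to B3LYP/6-31G(d)//B3LYP-D3(BJ)/def2-SVP, in electronic energy in the gas phase, raises the barrier, counted from the separated molecules, by 3.2 kcal/mol. With another functional in the same basis, going from B3LYP-D3(BJ)/def2-SVP to M06-2X/6-31G(d)//B3LYP-D3(BJ)/def2-SVP, in electronic energy in the gas phase, raises the barrier, counted from the separated molecules, by 3.1 kcal/mol. And with that functional in the triple-zeta basis, going from B3LYP-D3(BJ)/def2-SVP to M06-2X/def2-TZVP//B3LYP-D3(BJ)/def2-SVP, in electronic energy in the gas phase, raises the barrier, counted from the separated molecules, by 6.3 kcal/mol.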